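In `Br[C:8]([CH:6]=[CH2:1])=[CH2:7].N#CCOC(=O)[CH:3]=[CH2:2]>>N#CCOC(=O)[C@H:3]1[CH2:7][C:8](Br)=[CH:6][CH2:1][CH2:2]1` two bonds have to be made, C1-C2 and C7-C3, and none breaks outright: C1-C6, C8-C7 and C2-C3 each drop to a single bond, and C6-C8 rises to a double bond. The molecule that supplies C1, C6, C8 and C7 is an open-chain diene. Its ends C1 and C7 are methylene carbons; bromine stands on the inner carbon C8, next to C7, and the other inner carbon, C6, bears a hydrogen. The molecule that supplies C2 and C3 is the cyanomethyl ester of acrylic acid. C2 is a methylene carbon, and C3 bears a hydrogen and the ester group, whose single-bonded oxygen carries a methylene group with the cyano group on it. At the transition state the reacting atoms form a ring of six atoms on the endo path, and the arrangement is s-cis: the carbonyl group on C3 has its oxygen on the same side of its bond to C3 as the double bond C2-C3. The product is a ring of six carbons whose double bond, C6-C8, carries the bromine, with the ester group on C3.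

We have computed 32 reactions of this reaction's class ourselves and counted them into a card (the numbers of one class's reactions, counted together); as drawn, each of them is a Diels-Alder reaction; these reactions all pair itaconic anhydride with a 1-substituted or 2-substituted open-chain diene, or a monosubstituted or 1,1-disubstituted alkene with a 2-substituted one; the card takes, of each reaction, the path that puts the dienophile's carbonyl group on its double bond endo (under the diene, towards its two inner carbons) and places the carbon that bears it 1,3 to the diene's substituted carbon on the new ring. A barrier counts from the separated molecules; all energies are electronic, at ωB97M-V/def2-TZVP//B3LYP-D3(BJ)/def2-SVP in the gas phase. From 14.7 kcal/mol to 19.2 kcal/mol run the middle eight tenths of the card's barriers; the median of all is 17.0 kcal/mol. Estimating each member by the median of all the others gives a mean absolute error of 1.8 kcal/mol, and 59% of the members come out within two kcal/mol. Without this reaction in the count the card's median, its estimate, is 17.3 kcal/mol. 15.9 kcal/mol is the barrier from this reaction's own calculation. The range of eight in ten of the card's barriers has this one inside it. The estimate is 1.4 kcal/mol too high; this miss is smaller than the card's mean error, 1.8 kcal/mol. The two forming bonds go by length on the card: the shorter of each reaction with the shorter ones, the longer with the longer; at the saddle point, the shorter forming bond (C1-C2 here) spans 2.03 Å to 2.13 Å over the card's middle eight tenths, is estimated at 2.09 Å and calculated at 2.11 Å; the longer forming bond (C7-C3 here) spans 2.41 Å to 2.57 Å over the card's middle eight tenths, is estimated at 2.48 Å and calculated at 2.44 Å.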